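What happens at each atom when this azide meets this alkene, and how high is the barrier?

Look first at the groups around the reacting atoms in the drawing: `N#CC[N:3]=[N+:2]=[N-:6].CC(=O)[C:9](C)=[CH2:4]>>CC(=O)[C@:9]1(C)[N:3](CC#N)[N:2]=[N:6][CH2:4]1`. The step drawn here, read from left to right, is a 1,3-dipolar cycloaddition of an azide to an alkene.

Start with the azide `N#CC[N:3]=[N+:2]=[N-:6]`. Its chain of three nitrogens runs N3, N2, N6. N3 carries the cyanomethyl group, a methylene carbon joined to a cyano group. N2, in the middle of the chain, has a formal positive charge. N6, at the other end, has a formal negative charge and carries nothing further.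

Now the alkene `[CH2:4]=[C:9](C)C(C)=O`, which has its double bond between C9 and C4. C4 is a methylene end with two hydrogens. C9 bears no hydrogen: it carries a methyl group and an acetyl group, and the carbonyl carbon of the acetyl group is joined directly to C9.

The two ends of the azide meet the two ends of the alkene. N3 pairs with C9, and N6 pairs with C4. N3-C9 forms and N6-C4 forms in the same step. N3-N2 drops to a single bond, and C9-C4 drops to a single bond. At the saddle point, N3, N2, N6, C4 and C9 form a ring of five atoms.

The product `CC(=O)[C@@:9]1(C)[CH2:4][N:6]=[N:2][N:3]1CC#N` holds a new five-membered ring of three nitrogens and two carbons, with a double bond between N2 and N6 and no formal charges. N3 keeps the cyanomethyl group, and C9 is now a stereocentre bearing N3, C4, the methyl group and the acetyl group.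

Gas phase, electronic energies, barriers from the separated molecules; the geometries come from B3LYP-D3(BJ)/def2-SVP. From M06-2X/def2-TZVP to ωB97M-V/def2-TZVP this step's barrier goes from 18.3 kcal/mol to 15.9 kcal/mol: by -2.4 kcal/mol. Eight of ten of the 443 steps of its class computed alike show a move between -2.7 kcal/mol and -1.9 kcal/mol, with a median of -2.4 kcal/mol: this step lies inside that span. For a next step of this class computed alike: add the class's median to the barrier at M06-2X/def2-TZVP and allow for 0.5 kcal/mol: so near the sum came to the barrier at ωB97M-V/def2-TZVP in eight of ten or more of these steps. On this step itself 18.3 kcal/mol with the median added gives 15.9 kcal/mol, 0.0 kcal/mol from the 15.9 kcal/mol at ωB97M-V/def2-TZVP: within that allowance.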